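I look at what sits on the reacting atoms in `C[C:2]#[C:7][CH2:5][N@@+:9](C)(c1cccc([N+](=O)[O-])c1)[O-:3]>>C[C:2](=[C:7]=[CH2:5])[O:3][N:9](C)c1cccc([N+](=O)[O-])c1`. N9 carries a formal positive charge and holds a methyl group, a phenyl ring bearing a nitro group, O3 and C5. O3 carries a formal negative charge. C5 is a methylene group bonded to C7, and C2, at the other end of the triple bond, carries a methyl group. The chain of reacting atoms runs O3, N9, C5, C7, C2. C2-O3 forms and C5-N9 breaks. C7-C5 is drawn single on the left and double on the right. C2-C7 is drawn triple on the left and double on the right. As drawn, from left to right, this step is a [2,3] shift of propargylamine N-oxides to O-allenyl hydroxylamines.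

The saddle point and the minima on both sides were optimised at B3LYP-D3(BJ)/def2-SVP in gas phase. Every other level here is a single point on those geometries. How high is the barrier at each level? What reaction energy goes with it? How far does each barrier stand from the one at the geometry's own level?

Unless something else is named, barriers are counted from the reactant at its lowest located minimum and given in electronic energy, in the gas phase, at B3LYP-D3(BJ)/def2-SVP. I start from the optimised structures, where the calculation finds a barrier that comes to 13.2 kcal/mol in electronic energy above the reactant at its lowest located minimum at B3LYP-D3(BJ)/def2-SVP in the gas phase. Between the two ends I note a reaction energy of -22.1 kcal/mol in electronic energy between the reactant and the product, each at its lowest located minimum at B3LYP-D3(BJ)/def2-SVP in the gas phase.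

Next I get a barrier that comes to 15.6 kcal/mol in electronic energy above the reactant at its lowest located minimum at PBE0-D3(BJ)/def2-SVP//B3LYP-D3(BJ)/def2-SVP in the gas phase. The two ends are separated by a reaction energy of -22.2 kcal/mol in electronic energy between the reactant and the product, each at its lowest located minimum at PBE0-D3(BJ)/def2-SVP//B3LYP-D3(BJ)/def2-SVP in the gas phase. Set against B3LYP-D3(BJ)/def2-SVP, PBE0-D3(BJ)/def2-SVP//B3LYP-D3(BJ)/def2-SVP raises the barrier, counted from the reactant at its lowest located minimum, by 2.4 kcal/mol; both barriers are in electronic energy in the gas phase.

Now the saddle point stands at a barrier that comes to 18.3 kcal/mol in electronic energy above the reactant at its lowest located minimum at ωB97X-D/def2-SVP//B3LYP-D3(BJ)/def2-SVP in the gas phase. For the whole step I write down a reaction energy of -22.2 kcal/mol in electronic energy between the reactant and the product, each at its lowest located minimum at ωB97X-D/def2-SVP//B3LYP-D3(BJ)/def2-SVP in the gas phase. Set against B3LYP-D3(BJ)/def2-SVP, ωB97X-D/def2-SVP//B3LYP-D3(BJ)/def2-SVP raises the barrier, counted from the reactant at its lowest located minimum, by 5.1 kcal/mol; both barriers are in electronic energy in the gas phase.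

A change of basis set gives a barrier that comes to 19.6 kcal/mol in electronic energy above the reactant at its lowest located minimum at ωB97X-D/6-311+G(d,p)//B3LYP-D3(BJ)/def2-SVP in the gas phase. The step carries a reaction energy of -15.4 kcal/mol in electronic energy between the reactant and the product, each at its lowest located minimum at ωB97X-D/6-311+G(d,p)//B3LYP-D3(BJ)/def2-SVP in the gas phase. Set against B3LYP-D3(BJ)/def2-SVP, ωB97X-D/6-311+G(d,p)//B3LYP-D3(BJ)/def2-SVP raises the barrier, counted from the reactant at its lowest located minimum, by 6.4 kcal/mol; both barriers are in electronic energy in the gas phase.

Then I read off a barrier that comes to 21.3 kcal/mol in electronic energy above the reactant at its lowest located minimum at M06-2X/6-31G(d)//B3LYP-D3(BJ)/def2-SVP in the gas phase. Beside it goes a reaction energy of -18.3 kcal/mol in electronic energy between the reactant and the product, each at its lowest located minimum at M06-2X/6-31G(d)//B3LYP-D3(BJ)/def2-SVP in the gas phase. Set against B3LYP-D3(BJ)/def2-SVP, M06-2X/6-31G(d)//B3LYP-D3(BJ)/def2-SVP raises the barrier, counted from the reactant at its lowest located minimum, by 8.1 kcal/mol; both barriers are in electronic energy in the gas phase.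

The saddle point now has a barrier that comes to 21.7 kcal/mol in electronic energy above the reactant at its lowest located minimum at M06-2X/6-311+G(d,p)//B3LYP-D3(BJ)/def2-SVP in the gas phase. The step ends with a reaction energy of -14.8 kcal/mol in electronic energy between the reactant and the product, each at its lowest located minimum at M06-2X/6-311+G(d,p)//B3LYP-D3(BJ)/def2-SVP in the gas phase. Set against B3LYP-D3(BJ)/def2-SVP, M06-2X/6-311+G(d,p)//B3LYP-D3(BJ)/def2-SVP raises the barrier, counted from the reactant at its lowest located minimum, by 8.5 kcal/mol; both barriers are in electronic energy in the gas phase.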